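`[Rh+2:3]<-1<-2<-3<-4([O:6]C(=[O:4])C)(<-[cH]5[cH]4[cH]1[cH-]2[cH]53)<-[n:5]1cc(F)c(O)nc1-c1[cH:1]c(-c2ccon2)n(n1)Cc1c(F)cccc1`

A: On both sides of the step, N5 of the pyrimidine ring stays on Rh3, O6 of the acetate unit stays on Rh3, and the pyrimidine keeps its fluoro and hydroxy groups. The pyrazole ring keeps its fluorobenzyl group on nitrogen and its isoxazole ring.

B: Show me the whole change.

A: Here it is: `[Rh+2:3]<-1<-2<-3<-4([O:6]C(=[O:4])C)(<-[cH]5[cH]4[cH]1[cH-]2[cH]53)<-[n:5]1cc(F)c(O)nc1-c1[cH:1]c(-c2ccon2)n(n1)Cc1c(F)cccc1>>[Rh+2:3]1<-2<-3<-4<-5(<-[n:5]6cc(c(O)nc6-c6[c:1]1c(n(n6)Cc1c(cccc1)F)-c1nocc1)F)(<-[O:6]=C(C)[OH:4])<-[cH]1[cH]2[cH-]5[cH]4[cH]31`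

B: Arrows in the drawing mark atoms through which ligands lend electrons to the metal, and arrows from neighbouring carbons stand together for one side-on hold. What kind of step is this?

A: As drawn, the step is a metalation of an aromatic carbon by rhodium, with the proton passed to a bound carboxylate.

B: Where do the shapes and energies come from?

A: Coordinates and energies rest on OrbMol v2, a neural network potential.

B: What sits on the metal, and which atoms move?

A: In the starting complex Rh3 carries cyclopentadienyl and acetate. C1 is the pyrazole carbon carrying H1, between the carbon bearing the pyrimidine and the carbon bearing the isoxazole. As drawn, Rh3-C1 and H1-O4 form, and C1-H1 breaks. In the end form, Rh3, C1 and N5 belong to one new ring, and the acetate has become an acetic acid unit held through O6.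

B: How near is C1 to the metal before the new bond is drawn, and how does it approach?

A: The drawing omits it, but at the start C1 is in contact with Rh3. Rh3-C1 stands at 2.15 Å at the transition state, against 2.39 Å in the first minimum and 2.02 Å in the second minimum.

B: Does the hydrogen leave C1 ahead of reaching O4?

A: C1-H1 is 1.08 Å in the first minimum and 1.31 Å at the saddle point. H1-O4 is 1.32 Å in the transition structure and 0.99 Å in the second minimum. The angle C1-H1-O4 measures 177° at the transition state.

B: What do the atoms already on the metal do meanwhile?

A: Rh3-N5 is 2.12 Å in the first minimum, 2.12 Å at the saddle point and 2.11 Å in the second minimum. In the first minimum Rh3-O6 is 2.03 Å, at the saddle point 2.08 Å, in the second minimum 2.14 Å. The angle O6-Rh3-C1 is 97° in the transition state. The angle N5-Rh3-C1 passes from 78° in the transition structure to 78° in the second minimum.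

B: How were the energies settled?

A: OrbMol v2 imitates ωB97M-V/def2-TZVPD; a small network trained at this level on like steps corrected its electronic energies.

B: And the climb itself?

A: Barriers start from the starting form, in gas-phase electronic energy. The path takes a climb of 7.5 kcal/mol to the saddle point. The path was followed from a single initial conformer.

B: Which form of the acetate serves as the zero?

A: The barrier counts from the form with one free carboxylate arm, not from the chelate. The end lies 5.4 kcal/mol below the start.

B: What else belongs beside these numbers?

A: Zero-point energy is left out of the electronic energies, and a hydrogen moves in this step. The system bears a single positive charge, and the counterion was left out.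

B: And the rest of the cycle?

A: Only this one step of the cycle was calculated.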